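`Cc1cccc([C:5]#[N+:6][S-:2])c1.Cl[C:8]#[CH:7]>>Cc1cccc(-[c:5]2[n:6][s:2][c:8](Cl)[cH:7]2)c1`

`Cc1cccc([C:5]#[N+:6][S-:2])c1.CS[C:8]#[CH:7]>>CS[c:8]1[s:2][n:6][c:5](-c2cccc(C)c2)[cH:7]1`

Each of the two reactions drawn here, read from left to right, is a 1,3-dipolar cycloaddition of a nitrile sulfide to an alkyne.

One thing differs between the two structures: the group on C8 of the alkyne is a chlorine atom in the chloro member and a methylthio group, attached through its sulfur, in the methylthio member. The nitrile sulfide is the same in both: C5 is triply bonded to N6, and N6 is bonded to S2, with the formal positive charge on N6 and the formal negative charge on S2. C5 carries a phenyl ring with a methyl group meta to it. The other molecule is a terminal alkyne, with C7 carrying the hydrogen and C8 the varied group. In both members C5-C7 forms and S2-C8 forms, and no bond breaks as drawn. C5-N6 and C7-C8, triple in the reactants, end up as ring bonds. The varied group sits directly on C8, a reacting atom and one end of the new bond to S2. The product of each member is an isothiazole, a five-membered ring of one sulfur, one nitrogen and three carbons. Going round it, the atoms are S2, N6, C5, C7 and C8. The aryl group stays on C5, and C7 keeps its hydrogen.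

The numbers compared are electronic energies in the gas phase; a gap is called only where it is larger than 1.0 kcal/mol; for either member a barrier is the height above the separated molecules; the energies at both levels rest on the geometries optimised at B3LYP-D3(BJ)/def2-SVP.

The chloro member comes to a barrier of 15.2 kcal/mol at B3LYP/def2-SVP, the methylthio member to one of 12.9 kcal/mol: the methylthio member has the lower one, by 2.3 kcal/mol.

For the chloro member the barrier at B3LYP-D3(BJ)/def2-SVP is 8.5 kcal/mol, for the methylthio member it is 5.5 kcal/mol: the two lie 3.0 kcal/mol apart, and the methylthio member has the lower barrier.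

Set against B3LYP/def2-SVP, B3LYP-D3(BJ)/def2-SVP moves the chloro member's barrier by -6.7 kcal/mol and the methylthio member's by -7.4 kcal/mol; the gap, the methylthio member's barrier less the chloro member's, goes from -2.3 kcal/mol to -3.0 kcal/mol: a move of 0.7 kcal/mol.

Across 312 counted pairs of 247 reactions in this class, the sizes of the moves have these medians: 7.7 kcal/mol for a barrier, 0.3 kcal/mol for a gap; for eight of ten gaps the move is 0.8 kcal/mol or less; 111 of the pairs have a gap that is called at B3LYP/def2-SVP: at B3LYP-D3(BJ)/def2-SVP the order is kept in 79 of these, turned round in 5 and too close to call in 27; the count holds this pair too.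

Turning to a further pair of the class, the gap at B3LYP/def2-SVP stands for the gap at B3LYP-D3(BJ)/def2-SVP, give or take 0.8 kcal/mol in eight cases of ten; against a gap's 0.3 kcal/mol, a barrier's own median move is 7.7 kcal/mol: twice as much or more; none of these numbers says how accurate either level is.

Here the gap moves by 0.7 kcal/mol and so lies within the 0.8 kcal/mol that eight of ten keep; the pair's order holds: the methylthio member has the lower barrier at B3LYP/def2-SVP and at B3LYP-D3(BJ)/def2-SVP.

How often such an estimate holds was counted on some computed cases of the class; for further cases it may hold less often.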